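`c1ccc(-c2cn([C@H]3CCC[C:3]3=[O:6])nn2)cc1.[RuH:4]<-1<-2<-3<-4<-56(<-[NH2:1]CC[N]6S(=O)(=O)c6ccc(cc6)C)<-[cH]6[cH]1[cH]2[cH]3[cH]5[cH]64`

Start with the organic partner, a cyclopentanone: C3 is its carbonyl carbon and O6 its oxygen, and the ring carbon beside C3 carries a triazole through a ring nitrogen, with a phenyl group on that triazole. Facing it in the drawing stands a ruthenium hydride complex, and here is the step for this triazolyl cyclopentanone and that complex: `c1ccc(-c2cn([C@H]3CCC[C:3]3=[O:6])nn2)cc1.[RuH:4]<-1<-2<-3<-4<-56(<-[NH2:1]CC[N]6S(=O)(=O)c6ccc(cc6)C)<-[cH]6[cH]1[cH]2[cH]3[cH]5[cH]64>>c1ccc(-c2cn([C@H]3CCC[C@H:3]3[OH:6])nn2)cc1.[Ru:4]<-1<-2<-3<-4<-56(<-[cH]7[cH]1[cH]2[cH]3[cH]5[cH]47)[N](CC[NH:1]6)S(=O)(c1ccc(C)cc1)=O`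

What happens here is the reduction of a carbonyl group by a ruthenium hydride and the amine bound beside it. Arrows in the drawing mark atoms through which ligands lend electrons to the metal, and neighbouring carbons with arrows are held side-on as one unit. The source of both geometries and energies is the neural network potential OrbMol v2.

What sits on the metal? At the start Ru4 bears benzene and a tosylated ethylenediamine. You find H4 on Ru4 itself, while H1 sits on N1, the amine nitrogen attached to Ru4. Which atoms move? By the drawing, C3-H4 and O6-H1 form while Ru4-H4 and N1-H1 break. After the step, you read a cyclopentanol, with C3 as a new stereocentre beside the carbon that holds the triazole.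

The drawing leaves questions open, and you can put them in turn. What becomes of the two drawn molecules? The two molecules lie together as a single complex at the start and at the end. Where does this step stand in the whole? This is a single step of the cycle, from a complex treated as formed. What lies between the start and the end? A stop on the way, at an ion pair in which only the hydride has moved, is not ruled out by this method, and it would mean a second saddle point.

Now take the shape. What can you say before the step and after the step? No bond lengths are given for the start and the end, as too few were checked. What do you find at the transition state? At the transition state the hydride lies nearer to carbon than to the metal but still bridges both, and the proton is on the move. C3-H4 is 1.18 Å in the transition structure, and Ru4-H4 is 2.01 Å in the transition structure. O6-H1 comes to 1.39 Å in the transition structure, and N1-H1 is 1.14 Å at the transition state. At the saddle point the angle Ru4-H4-C3 comes to 147°, and at the saddle point the angle N1-H1-O6 comes to 166°. O6-C3 is 1.33 Å at the saddle, and Ru4-N1 is 2.09 Å at the saddle point.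

Now you turn to the energies. OrbMol v2 approximates ωB97M-V/def2-TZVPD; a small network taught at that level on similar steps corrected its electronic energies. Electronic energies hold no zero-point energy, while a hydrogen moves in this step. Barriers count from the starting form, in gas-phase electronic energy. The way leads over a saddle point 15.0 kcal/mol above the start. The barrier starts from a single arrangement and conformer of the partners, and a lower one may exist. Where does the step finish? The end lies 1.8 kcal/mol above the start, and the saddle point costs 13.2 kcal/mol for the reverse step.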